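The ring of `CC(=O)O[C:3]1=[CH:6][C@@H:5](C)[O:1][C:2](=O)[CH2:7]1` carries an acetoxy group on C3 and a methyl group on C5. C3 and C6 share the ring double bond. O1 links C5 to the carbonyl carbon C2, and the methylene carbon C7 links C2 back to C3. The step as drawn is `CC(=O)O[C:3]1=[CH:6][C@@H:5](C)[O:1][C:2](=O)[CH2:7]1>>CC(=O)O[C:3](/[CH:6]=[CH:5]\C)=[CH2:7].O=[C:2]=[O:1]`. The step drawn here, read from left to right, is a retro-hetero-Diels-Alder loss of carbon dioxide from a 3,6-dihydro-2-pyranone to a diene. C7-C2 and C5-O1 break, C3-C6 drops to a single bond, and C7-C3, C6-C5 and O1-C2 each rise to a double bond.

The forecaster pictured C5-O1 and C7-C2 breaking in one concerted event. The forecaster judged that the acetoxy group on C3 would help polarize the breaking of C7-C2 and that the methyl group on C5 would weaken C5-O1. It expected a barrier typical of one concerted event with such donor help. The forecaster reasoned that the new carbon-oxygen pi bond and the diene conjugation would roughly offset the lost sigma bonds and the ester stabilisation. It concluded that the step would be slightly exothermic.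

Barriers are counted from the reactant at its lowest located minimum; unless something else is named they are given in electronic energy, in the gas phase, at ωB97M-V/def2-TZVP//B3LYP-D3(BJ)/def2-SVP. The calculation places the step at a 46.2 kcal/mol barrier in electronic energy above the reactant at its lowest located minimum at ωB97M-V/def2-TZVP//B3LYP-D3(BJ)/def2-SVP in the gas phase. The blind forecast of 35.0 kcal/mol for the barrier in electronic energy above the reactant at its lowest located minimum at ωB97M-V/def2-TZVP//B3LYP-D3(BJ)/def2-SVP in the gas phase lies 11.2 kcal/mol under the calculated value.

The same saddle point can be quoted in other kinds of energy. The first correction gives a 43.5 kcal/mol barrier in electronic energy with zero-point energy above the reactant at its lowest located minimum at ωB97M-V/def2-TZVP//B3LYP-D3(BJ)/def2-SVP in the gas phase. The enthalpy of activation is the difference in enthalpy between the transition state and the reactant, which adds thermal terms to the electronic and zero-point energies. Next comes a 43.7 kcal/mol barrier in enthalpy above the reactant at its lowest located minimum at ωB97M-V/def2-TZVP//B3LYP-D3(BJ)/def2-SVP in the gas phase. The step after that brings a 43.9 kcal/mol barrier in free energy (harmonic, 1 atm) above the reactant at its lowest located minimum at ωB97M-V/def2-TZVP//B3LYP-D3(BJ)/def2-SVP in the gas phase. Going from electronic energy to free energy (harmonic, 1 atm) at B3LYP-D3(BJ)/def2-SVP in the gas phase lowers the barrier, counted from the reactant at its lowest located minimum, by 2.3 kcal/mol. The treatment of the low modes brings a 43.5 kcal/mol barrier in free energy (low modes after Grimme, 1 atm) above the reactant at its lowest located minimum at ωB97M-V/def2-TZVP//B3LYP-D3(BJ)/def2-SVP in the gas phase. The other standard state gives a 43.9 kcal/mol barrier in free energy (harmonic, 1 M) above the reactant at its lowest located minimum at ωB97M-V/def2-TZVP//B3LYP-D3(BJ)/def2-SVP in the gas phase, and with the low modes treated as before it gives a 43.5 kcal/mol barrier in free energy (low modes after Grimme, 1 M) above the reactant at its lowest located minimum at ωB97M-V/def2-TZVP//B3LYP-D3(BJ)/def2-SVP in the gas phase.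

What remains is where the step leads, the diene and carbon dioxide. The calculation yields a reaction energy of 1.8 kcal/mol in electronic energy between the minima at the two ends of the path at B3LYP-D3(BJ)/def2-SVP in the gas phase. Beside it stands a reaction energy of 3.8 kcal/mol in electronic energy between the minima at the two ends of the path at ωB97M-V/def2-TZVP//B3LYP-D3(BJ)/def2-SVP in the gas phase. The last figure is a reaction energy of 6.5 kcal/mol in electronic energy between the separate, relaxed molecules of the two sides at ωB97M-V/def2-TZVP//B3LYP-D3(BJ)/def2-SVP in the gas phase. The blind forecast of -4.0 kcal/mol for the reaction energy in electronic energy between the separate, relaxed molecules of the two sides at ωB97M-V/def2-TZVP//B3LYP-D3(BJ)/def2-SVP in the gas phase lies 10.5 kcal/mol under the calculated value.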